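`COC(OC)[C:8]#[N+:6][CH-:3][C:2](C(F)(F)F)=[CH2:5]`

The carbon C8 carries a dimethoxymethyl group, a carbon with two methoxy groups and one hydrogen, and it is joined by a triple bond to N6, a nitrogen with a formal positive charge. N6 is bonded in turn to C3, a carbon with one hydrogen and a formal negative charge. C3 is bonded to C2, which carries the trifluoromethyl group and a double bond to C5, a methylene end. The two atoms at the ends of this chain are therefore C8, with its two methoxy groups one atom away, and C5, with two hydrogens and nothing else beyond C2.

The reaction as drawn is `COC(OC)[C:8]#[N+:6][CH-:3][C:2](C(F)(F)F)=[CH2:5]>>COC(OC)[C:8]1=[N:6][CH:3]=[C:2](C(F)(F)F)[CH2:5]1`. One new bond is drawn, C8-C5, and it closes a five-membered ring of C8, N6, C3, C2 and C5. In the same step C2-C5 drops to a single bond and C3-C2 rises to a double bond, while C8-N6, triple in the reactant, is drawn double in the product. The product carries no formal charges. As drawn, from left to right, this step is a 1,5-electrocyclisation of a C-vinyl nitrile ylide.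

The saddle point of this step and the minima on both sides were optimised at B3LYP-D3(BJ)/def2-SVP. Every other level named below is a single-point energy on those structures. Three questions are open. How high is the barrier to closing C8-C5? How far does that figure differ from one level to another? What energy separates the open chain from the ring? Everything here concerns this one saddle point at these levels, and which of them is right stays open.

The setting, unless another is named: electronic energy, B3LYP-D3(BJ)/def2-SVP, the gas phase, with a barrier measured from the reactant at its lowest located minimum.

The shifts come ahead of the barriers themselves, and three levels stand beside the geometry's own. For the first of them, with B3LYP-D3(BJ)/def2-SVP as the reference, B3LYP/6-31G(d)//B3LYP-D3(BJ)/def2-SVP moves the barrier, counted from the reactant at its lowest located minimum, by no more than 0.5 kcal/mol, in electronic energy in the gas phase: the two values count as about the same. For the second, with B3LYP-D3(BJ)/def2-SVP as the reference, PBE0-D3(BJ)/def2-SVP//B3LYP-D3(BJ)/def2-SVP moves the barrier, counted from the reactant at its lowest located minimum, by no more than 0.7 kcal/mol, in electronic energy in the gas phase: the two values count as about the same. For the third, with B3LYP-D3(BJ)/def2-SVP as the reference, ωB97X-D/def2-TZVP//B3LYP-D3(BJ)/def2-SVP moves the barrier, counted from the reactant at its lowest located minimum, by no more than 0.3 kcal/mol, in electronic energy in the gas phase: the two values count as about the same.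

What, then, are the barriers themselves? The geometry's own level comes with a barrier that comes to 13.1 kcal/mol in electronic energy above the reactant at its lowest located minimum at B3LYP-D3(BJ)/def2-SVP in the gas phase. Beside it stands a barrier that comes to 13.6 kcal/mol in electronic energy above the reactant at its lowest located minimum at B3LYP/6-31G(d)//B3LYP-D3(BJ)/def2-SVP in the gas phase. Then there is a barrier that comes to 12.4 kcal/mol in electronic energy above the reactant at its lowest located minimum at PBE0-D3(BJ)/def2-SVP//B3LYP-D3(BJ)/def2-SVP in the gas phase. The remaining level gives a barrier that comes to 12.8 kcal/mol in electronic energy above the reactant at its lowest located minimum at ωB97X-D/def2-TZVP//B3LYP-D3(BJ)/def2-SVP in the gas phase.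

Now the step as a whole, from the open chain to the ring. The geometry's own level has a reaction energy of -43.1 kcal/mol in electronic energy between the reactant and the product, each at its lowest located minimum at B3LYP-D3(BJ)/def2-SVP in the gas phase. In the order used for the barriers, the calculation next has a reaction energy of -44.3 kcal/mol in electronic energy between the reactant and the product, each at its lowest located minimum at B3LYP/6-31G(d)//B3LYP-D3(BJ)/def2-SVP in the gas phase. Then comes a reaction energy of -49.7 kcal/mol in electronic energy between the reactant and the product, each at its lowest located minimum at PBE0-D3(BJ)/def2-SVP//B3LYP-D3(BJ)/def2-SVP in the gas phase. The remaining level gives a reaction energy of -50.1 kcal/mol in electronic energy between the reactant and the product, each at its lowest located minimum at ωB97X-D/def2-TZVP//B3LYP-D3(BJ)/def2-SVP in the gas phase.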